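`C[C:3]1(C)[C:5](=O)[O:4]N[C:6]1=O`

Three bonds carry this step: C6-O4 forms, while C3-C6 breaks and C5-O4 breaks. The starting material `C[C:3]1(C)[C:5](=O)[O:4]N[C:6]1=O` is a five-membered ring. In it the carbon C3, which bears two methyl groups, sits between the carbonyl carbons C5 and C6, and the ring oxygen O4 links C5 to the nitrogen. The nitrogen in turn is bonded to C6. Once the two bonds are cut, C3 and C5 leave as the ketene `C[C:3](C)=[C:5]=O`, where C3-C5 rises to a double bond. What remains is `O=[C:6]1N[O:4]1`, a three-membered ring made of C6, the nitrogen and O4. At the saddle point the reacting atoms C3, C5, O4 and C6 form a ring of four atoms.

For a chemist who wants to use such a result, the practical questions come next. How high is the barrier for splitting the ring this way? How much energy separates the two fragments from the starting ring? And how far does the answer depend on the level chosen for the energy?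

A word on conventions is needed here: what follows is electronic energy at B3LYP-D3(BJ)/def2-SVP in the gas phase wherever nothing else is named, with each barrier counted from the minimum at the reactant end of the path. The saddle point and the minima on both sides were optimised at that level, and the other levels are single points on those structures. For the climb to the saddle point the calculation finds a barrier in electronic energy above the minimum at the reactant end of the path at B3LYP-D3(BJ)/def2-SVP in the gas phase that comes to 83.6 kcal/mol. The fragments at the product end come with a reaction energy of 66.2 kcal/mol in electronic energy between the minima at the two ends of the path at B3LYP-D3(BJ)/def2-SVP in the gas phase.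

Next comes the level with the same basis set. Here the computed values are a barrier in electronic energy above the minimum at the reactant end of the path at B3LYP/def2-SVP//B3LYP-D3(BJ)/def2-SVP in the gas phase that comes to 83.3 kcal/mol and a reaction energy of 64.2 kcal/mol in electronic energy between the minima at the two ends of the path at B3LYP/def2-SVP//B3LYP-D3(BJ)/def2-SVP in the gas phase. Set against the geometry's own level, in electronic energy in the gas phase, the change from B3LYP-D3(BJ)/def2-SVP to B3LYP/def2-SVP//B3LYP-D3(BJ)/def2-SVP moves the barrier, counted from the minimum at the reactant end of the path, by 0.3 kcal/mol, which counts as about the same.

The remaining level gives a barrier in electronic energy above the minimum at the reactant end of the path at M06-2X/def2-TZVP//B3LYP-D3(BJ)/def2-SVP in the gas phase that comes to 79.2 kcal/mol, along with a reaction energy of 62.3 kcal/mol in electronic energy between the minima at the two ends of the path at M06-2X/def2-TZVP//B3LYP-D3(BJ)/def2-SVP in the gas phase. Set against the geometry's own level again, in electronic energy in the gas phase, the change from B3LYP-D3(BJ)/def2-SVP to M06-2X/def2-TZVP//B3LYP-D3(BJ)/def2-SVP lowers the barrier, counted from the minimum at the reactant end of the path, by 4.4 kcal/mol.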